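Let us begin with what is on the board: `C[C:5]1=[N+:7]([O-:6])CCC1.C[C:2](C(F)(F)F)=[CH2:9]>>C[C@@:5]12CCC[N:7]1[O:6][C@@:2](C)(C(F)(F)F)[CH2:9]2`. On the left, C5 carries a methyl group and is joined by a double bond to N7, which bears O6; the drawing puts a formal positive charge on N7 and a formal negative charge on O6. Three methylene groups close the ring from N7 back to C5. In the partner, C2 carries a methyl group and a trifluoromethyl group, and its double bond runs to C9, a methylene end. As drawn, from left to right, this step is a 1,3-dipolar cycloaddition of a nitrone to an alkene.

As drawn, two bonds form, C5-C9 and O6-C2. C5-N7 drops to a single bond, and so does C9-C2. Read across the arrow, C5, N7, O6, C2 and C9 stand in one new ring, which shares C5-N7 with the old one. In the product, C5 and C2 each have four non-hydrogen neighbours. The path we follow is the endo one, with the methyl group on C2 as reference.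

Let us settle our terms. Here the level is B3LYP-D3(BJ)/def2-SVP in the gas phase, energies are told in electronic energy and a barrier is measured from the complex of the two partners, save where something else is named, and the bond orders are of Wiberg's kind, in the IAO basis.

We walk the path from the reactant end and keep our eyes on the pairs C5 and C9, O6 and C2. 24% of the way along the stretch of the path in which the bonds change, the electronic energy at B3LYP-D3(BJ)/def2-SVP in the gas phase lies 11.3 kcal/mol above the complex of the two partners; C5-C9 measures 2.48 Å (bond order 0.12), O6-C2 measures 2.37 Å (0.11).

With C5-C9 and O6-C2 forming in this stretch, where does the transition state lie? 53% of the stretch of the path in which the bonds change lies before the transition state. And how far have the changes at C5, N7, C9 and C2 come there? Judged by how far the bond changes have come at the transition state, 42% on average (under 40% early, over 60% late), the transition state is central; the per cent of the stretch says where it lies on the way, which is another measure. How high is the saddle point that carries C5-C9 and O6-C2 across? The climb comes out as a 17.5 kcal/mol barrier at B3LYP-D3(BJ)/def2-SVP in the gas phase, in electronic energy, above the complex of the two partners. For the same saddle point on C5-C9 and O6-C2, we also have a 20.1 kcal/mol barrier at ωB97M-V/def2-TZVP//B3LYP-D3(BJ)/def2-SVP in the gas phase, in electronic energy, above the complex of the two partners. For the making of C5-C9 and O6-C2, the path runs in one stage.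

We move on along the path, with the pairs C5 and C9, O6 and C2 still in view. 99% of the way along the stretch of the path in which the bonds change, the electronic energy at B3LYP-D3(BJ)/def2-SVP in the gas phase lies 8.2 kcal/mol below the complex of the two partners; C5-C9 measures 1.61 Å (bond order 0.93), O6-C2 measures 1.56 Å (0.85).

The path goes on beyond the point at 99% of that stretch: the energy there is still 7.5 kcal/mol above the minimum at the product end of the path. The calculation finds a reaction energy of -15.7 kcal/mol at B3LYP-D3(BJ)/def2-SVP in the gas phase, in electronic energy, between the minima at the two ends of the path.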